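Start with what sits around the reacting atoms. The first partner, `CC[N+:5](=[CH2:7])[O-:4]`, has a methylene carbon, C7, double-bonded to a positively charged nitrogen, N5. That nitrogen also carries an ethyl group and the negatively charged oxygen O4. The second partner, `C[C:3]([N+](=O)[O-])=[CH2:6]`, is an alkene. One of its ends, C6, is a plain methylene carbon. The other end, C3, carries both a methyl group and a nitro group.

The product is `CC[N:5]1[CH2:7][C@:3](C)([N+](=O)[O-])[CH2:6][O:4]1`. In it C7 is joined to C3 and O4 is joined to C6, so a saturated ring of five atoms has closed, with oxygen and nitrogen as neighbours in it. C3 is now a carbon with four different attachments: the methyl group, the nitro group and two ring methylene carbons.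

The bookkeeping is short. C7-C3 forms and O4-C6 forms. C7-N5 drops to a single bond, and C3-C6 drops to a single bond. The formal charges on N5 and O4 are gone in the product. At the transition state the reacting atoms form a ring of five atoms, and the arrangement studied is the exo one.

The drawings leave several things open. How far apart are the two pairs of atoms at the start of the stretch in which the bonds change, and how close at its end? Where on that stretch does the transition state lie? How high is the barrier? Does the ring close in a single pass, or is there a stop on the way?

Two conventions are needed before any figure. On energies: unless something else is named, an energy here is an electronic energy at B3LYP-D3(BJ)/def2-SVP in the gas phase, and a barrier is counted from the complex of the two partners. On the bonding measures: charges are IAO charges and bond orders are Wiberg bond orders in the IAO basis.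

Look now at the two gaps that have to close, the one between C7 and C3 and the one between O4 and C6, near the reactant end. In the calculation, 4% into the stretch of the path in which the bonds change, the electronic energy at B3LYP-D3(BJ)/def2-SVP in the gas phase stands at 3.2 kcal/mol above the complex of the two partners; C7-C3 is 2.78 Å long (bond order 0.05), O4-C6 is 2.36 Å long (0.11).

Next comes the top of the path and its position. The computed profile shows that the transition state comes at 49% of the stretch of the path in which the bonds change. The climb to it comes out as a barrier of 11.1 kcal/mol in electronic energy above the complex of the two partners at B3LYP-D3(BJ)/def2-SVP in the gas phase. A second energy evaluation on the same geometries gives a barrier of 13.9 kcal/mol in electronic energy above the complex of the two partners at ωB97M-V/def2-TZVP//B3LYP-D3(BJ)/def2-SVP in the gas phase.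

As for a possible stop on the way, the path runs in one stage.

What remains is the product end, where the thing to look at is again the two new ring bonds and the energy that goes with them. There, 96% into the stretch of the path in which the bonds change, the electronic energy at B3LYP-D3(BJ)/def2-SVP in the gas phase stands at 13.4 kcal/mol below the complex of the two partners; C7-C3 is 1.70 Å long (bond order 0.86), O4-C6 is 1.49 Å long (0.91).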